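How do these two molecules join up, and how high is the climb on the way?

Let us start with the drawing, and take it slowly: `[CH:4]#[N+:2][S-:9].O=C(C1CC1)[CH:8]=[CH2:1]>>O=C(C1CC1)[C@@H:8]1[S:9][N:2]=[CH:4][CH2:1]1`. On the left stands a chain of three heavy atoms. C4 carries one hydrogen and is tied by a triple bond to N2, which has the formal positive charge. N2 also holds S9, which has the formal negative charge. In the other molecule, C1 is the methylene end of the double bond. C8 carries one hydrogen and the carbonyl group, and the carbon of that group also holds the cyclopropyl ring.

As drawn, from left to right, this step is a 1,3-dipolar cycloaddition of a nitrile sulfide to an alkene.

Now compare the two sides. Two bonds form, C4-C1 and S9-C8, so the two ends of the chain attach to the two carbons of the double bond. C1-C8 drops to a single bond, and C4-N2 is drawn triple on the left and double on the right. The product holds a five-membered ring made of three carbons, one nitrogen and one sulfur. The carbonyl group stays on C8, which is now also bonded to S9, and the cyclopropyl ring is drawn alike on both sides.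

We need two conventions for the numbers. Unless something else is named, an energy here is an electronic energy at B3LYP-D3(BJ)/def2-SVP in the gas phase, and a barrier is counted from the complex of the two partners. In the same way, by bond order is meant the Wiberg bond order in the IAO basis, by charge the IAO charge. The path runs in one stage.

Where does the transition state lie? The transition state lies at 26% of the stretch of the path in which the bonds change. Judged by how far the bond changes have come, the transition state is early. Its shape is s-cis: the oxygen of the carbonyl group on C8 stands on the same side of its bond to C8 as the double bond C1-C8.

How high is that transition state? The calculation finds a barrier of 6.4 kcal/mol in electronic energy above the complex of the two partners at B3LYP-D3(BJ)/def2-SVP in the gas phase. A second treatment of the same structures gives a barrier of 10.1 kcal/mol in electronic energy above the complex of the two partners at ωB97M-V/def2-TZVP//B3LYP-D3(BJ)/def2-SVP in the gas phase.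

What do the pairs C4 and C1, and S9 and C8, look like further along the path? 48% into the stretch of the path in which the bonds change, the electronic energy at B3LYP-D3(BJ)/def2-SVP in the gas phase stands at 2.1 kcal/mol below the complex of the two partners; C4-C1 is 1.83 Å long (bond order 0.70), S9-C8 is 2.77 Å long (0.42). Keep your eye on the same two pairs of atoms, C4 with C1 and S9 with C8. 99% into that stretch the energy stands at -34.5 kcal/mol; C4-C1 is 1.52 Å long (bond order 0.99), S9-C8 is 2.08 Å long (0.83). At 99% of that stretch the path is not yet at its end: the energy there lies 5.3 kcal/mol above the minimum at the product end of the path. The step as a whole has a reaction energy of -39.8 kcal/mol in electronic energy between the minima at the two ends of the path at B3LYP-D3(BJ)/def2-SVP in the gas phase. On the same geometries the more reliable ωB97M-V/def2-TZVP puts this step's reaction energy about 7 kcal/mol lower than B3LYP-D3(BJ)/def2-SVP does, which would make it about -47 kcal/mol.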